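Start with the bonds that have to be made and broken in `CC(=O)[C:4]#[N+:1][O-:6].C/[CH:5]=[CH:9]\C#N>>CC(=O)[C:4]1=[N:1][O:6][C@H:9](C#N)[C@@H:5]1C`. Which bonds are new? C4-C5 forms and O6-C9 forms, and these are the only two new bonds in the step. Which bonds are lost outright? None: as drawn, no atom leaves, and every atom of the two reactants is still there in the product. The rest is a matter of bond order. C4-N1 is drawn as a triple bond in the reactant and as a double bond in the product, so it drops to a double bond. C5-C9 drops to a single bond.

Now take each partner in turn. In `CC(=O)[C:4]#[N+:1][O-:6]`, C4 carries the acetyl group and is joined to N1, and N1 is joined to O6. The drawing gives N1 a formal positive charge and O6 a formal negative charge, and the molecule as a whole is neutral. N1-O6 is drawn as a single bond on both sides, and the product bears neither formal charge. In `C/[CH:5]=[CH:9]\C#N`, C5 carries the methyl group and C9 carries the cyano group, and the two groups stand cis on the double bond as drawn.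

Which end of the alkene goes to which end of the nitrile oxide? The product answers that: C5, with its methyl group, is bonded to C4, and C9, with its cyano group, is bonded to O6. What does that give? `CC(=O)[C:4]1=[N:1][O:6][C@H:9](C#N)[C@@H:5]1C` has a five-membered ring of C4, N1, O6, C9 and C5, with the acetyl group still on C4. C5 and C9 are both stereocentres as drawn, each bearing one hydrogen. At the saddle point the reacting atoms form a ring of five atoms. How high is that pass?

Each number in a solvent rests on single points at the gas-phase geometries, in electronic energy at B3LYP-D3(BJ)/def2-SVP, and is set against the gas phase; the barrier is counted from the complex of the two partners; up to 0.5 kcal/mol counts as about the same. The calculation finds a barrier of 15.6 kcal/mol in the gas phase. The conductor-like model lowers the barrier by 2.4 kcal/mol in acetonitrile and lowers it by 1.2 kcal/mol in toluene. SMD lowers the barrier by 2.1 kcal/mol in acetonitrile and lowers it by 0.3 kcal/mol in toluene: the second counts as about the same as in the gas phase. Between the conductor-like model and SMD the barrier differs most for toluene: by 0.9 kcal/mol, SMD's being the higher. The charges are IAO charges. The labelled atoms are C4, N1 and O6 of the nitrile oxide and C5 and C9 of the alkene, where C4-C5 and O6-C9 form, C4-N1 drops to a double bond and C5-C9 drops to a single bond. At the transition state the labelled atoms bear 0.20 e less charge, signs aside, than at the reactant end of the path. Of every 100 steps computed alike whose labelled atoms bear over 0.10 e less charge, signs aside, at the transition state, acetonitrile in the conductor-like model lowers the barrier in 31, leaves it about the same in 35 and raises it in 34: this step is one of the 31 with the lower barrier; in SMD acetonitrile lowers this step's barrier.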